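`CC(C)/[C:5]([CH-:2][N+:3](C)=[CH2:10])=[C:4](\C)[CH3:7]`

Student: Which bonds change when H7 moves in this reaction, and how high is the barrier?

Tutor: Begin at the reactant end and read the reaction as drawn: `CC(C)/[C:5]([CH-:2][N+:3](C)=[CH2:10])=[C:4](\C)[CH3:7]>>CC(C)/[C:5](=[CH:2]/[N:3](C)[CH3:10])[C:4](C)=[CH2:7]`. As drawn, from left to right, this step is a [1,6] shift of hydrogen from a methyl group, cis to the dipole on the far carbon of the vinyl group, to the methylene end of a vinyl azomethine ylide, giving an N-methyl-1-aminodiene.

Take the reactant atom by atom. C5 carries an isopropyl group and stands in a double bond to C4. C4 carries a methyl group and also C7, the methyl carbon that holds H7. C5 is also joined to C2, a carbon with one hydrogen and the formal negative charge. C2 is joined to N3, which has the formal positive charge, a methyl group of its own and a double bond to C10, the methylene end. So C7, C4, C5, C2, N3 and C10 make an open chain, and H7 goes from one end of that chain to the other.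

Now read the product. C10 has become a methyl group on N3, and N3 carries two methyl groups and no formal charge. C7 has become a methylene end on C4. H7-C10 forms and H7-C7 breaks. In the same step, C7-C4 rises to a double bond, C5-C2 rises to a double bond, C4-C5 drops to a single bond and N3-C10 drops to a single bond.

What stays open is where the transition state lies, how high it stands and how far the bonds of H7 have changed there. Some conventions come next. Unless the sentence names something else, read every energy as electronic energy at B3LYP-D3(BJ)/def2-SVP in the gas phase and every barrier as measured from the minimum at the reactant end of the path. Bond orders are Wiberg bond orders in the IAO basis.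

Keep your eye on H7, C7 and C10 along the path. 25% of the way along the stretch of the path in which the bonds change, the electronic energy at B3LYP-D3(BJ)/def2-SVP in the gas phase lies 2.3 kcal/mol above the minimum at the reactant end of the path; H7-C10 measures 1.81 Å (bond order 0.14), H7-C7 measures 1.15 Å (0.80).

Where does the transition state lie? The transition state lies at 47% of the stretch of the path in which the bonds change.

How high does it stand? The calculation gives a barrier of 4.0 kcal/mol at B3LYP-D3(BJ)/def2-SVP in the gas phase, in electronic energy, above the minimum at the reactant end of the path. Beside it stands a barrier of 7.6 kcal/mol at ωB97M-V/def2-TZVP//B3LYP-D3(BJ)/def2-SVP in the gas phase, in electronic energy, above the minimum at the reactant end of the path.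

And how far have the two bonds of H7 changed at that point? At the transition state the two forming and breaking bonds stand, on average, at 36% of their change in bond order; under 40% counts as early and over 60% as late, so it is early; the per cent of the stretch measures something else, the place on the way. The path runs in one stage.

Look again at H7-C10 and H7-C7. 74% of the way along the stretch of the path in which the bonds change, the electronic energy at B3LYP-D3(BJ)/def2-SVP in the gas phase lies 8.4 kcal/mol below the minimum at the reactant end of the path; H7-C10 measures 1.13 Å (bond order 0.81), H7-C7 measures 1.71 Å (0.13).

The path goes on beyond the point at 74% of that stretch: the energy there is still 13.2 kcal/mol above the minimum at the product end of the path. The step comes out with a -21.6 kcal/mol reaction energy at B3LYP-D3(BJ)/def2-SVP in the gas phase, in electronic energy, between the minima at the two ends of the path.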